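`O=[C:4]1[CH2:9][CH:1]=[CH:8][C@H:3](c2ccc(C(F)(F)F)cc2)[O:5]1>>O=[C:4]=[O:5].FC(F)(F)c1ccc(/[CH:3]=[CH:8]\[CH:1]=[CH2:9])cc1`

`O=[C:4]1[CH2:9][CH:1]=[CH:8][C@@H:3](c2ccc(F)cc2)[O:5]1>>O=[C:4]=[O:5].Fc1ccc(/[CH:3]=[CH:8]\[CH:1]=[CH2:9])cc1`

The two reactions drawn here belong to one class: read from left to right, each is a retro-hetero-Diels-Alder loss of carbon dioxide from a 3,6-dihydro-2-pyranone to a diene.

The two structures differ at one place: the 4-(trifluoromethyl)phenyl member carries a trifluoromethyl group on its benzene ring, para to the ring carbon bonded to C3, and the 4-fluorophenyl member carries a fluorine atom at that position. Each reactant is a six-membered cyclic ester with a substituted benzene ring on the ring skeleton. In both members the carbonyl carbon C4 is bonded to the methylene carbon C9, C9 to the alkene carbon C1, C1 by a double bond to C8, C8 to C3, C3 to the ring oxygen O5, and O5 to C4. C3 also bears one hydrogen and the aryl group. In both reactions two bonds break, C9-C4 and C3-O5. C9-C1 rises to a double bond, C8-C3 rises to a double bond, O5-C4 rises to a double bond, and C1-C8 drops to a single bond. The aryl group is attached directly to C3, an atom that loses a bond; the changed group stands further off, on the para carbon of that aryl group, neither on a reacting atom nor next to one. The products are carbon dioxide, built from C4, O5 and the carbonyl oxygen, and a diene with the chain C3, C8, C1, C9, ending in a methylene group at C9 and bearing the aryl group at C3, with the C8-C3 double bond drawn cis.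

The level and the medium stay the same throughout: B3LYP-D3(BJ)/def2-SVP, in the gas phase; which barrier is the lower is said only for gaps over 1.0 kcal/mol; the geometries come from B3LYP-D3(BJ)/def2-SVP for both kinds of energy, the harmonic frequencies from the same level; either member's barrier starts from the reactant at its lowest located minimum; for the free energies every molecule counts as an ideal gas at 1 atm and 298.15 K. In electronic energy one finds a barrier of 38.0 kcal/mol for the 4-(trifluoromethyl)phenyl member and of 36.8 kcal/mol for the 4-fluorophenyl member: the two lie 1.2 kcal/mol apart, and the 4-fluorophenyl member has the lower barrier. In free energy the calculation gives 38.0 kcal/mol for the 4-(trifluoromethyl)phenyl member and 34.9 kcal/mol for the 4-fluorophenyl member; between the two lies a gap of 3.1 kcal/mol, the 4-fluorophenyl member being the lower. From electronic energy to free energy the 4-(trifluoromethyl)phenyl member's barrier moves by 0.0 kcal/mol and the 4-fluorophenyl member's by -1.9 kcal/mol; taken as the 4-fluorophenyl member's barrier less the 4-(trifluoromethyl)phenyl member's, the gap is -1.2 kcal/mol in electronic energy and -3.1 kcal/mol in free energy, a move of 1.9 kcal/mol. Across 387 counted pairs of 306 reactions in this class, 2.1 kcal/mol is the median size of a barrier's move and 0.5 kcal/mol that of a gap's; eight of ten gaps move by 1.1 kcal/mol or less; among the 267 pairs with a called gap in electronic energy the order is the same in free energy for 242, the other way round for 1 and too close to call for 24; this pair is one of those counted. Should a further pair of this class come up, the gap in free energy is usually found within 1.1 kcal/mol of the gap in electronic energy; against a gap's 0.5 kcal/mol, a barrier's own median move is 2.1 kcal/mol: twice as much or more; none of these numbers says how accurate the harmonic treatment is. This pair's own move of the gap, 1.9 kcal/mol, lies beyond the 1.1 kcal/mol that covers eight cases of ten; the 4-fluorophenyl member has the lower barrier in electronic energy and in free energy alike: the order holds.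

How often such an estimate holds was counted on some computed cases of the class; for further cases it may hold less often.

Outside that comparison, on the same geometries, the more reliable ωB97M-V/def2-TZVP gives electronic barriers of 45.9 kcal/mol for the 4-(trifluoromethyl)phenyl member and 44.8 kcal/mol for the 4-fluorophenyl member.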